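Look at the two reacting carbons in `CC(C)C[CH2:6][C:9][O:8]C>>CC(C)C/[CH:6]=[CH:9]/[O:8]C`: you find a methoxy group on C9, joined through O8, and an isobutyl group on C6. The step drawn here, read from left to right, is a 1,2-shift of hydrogen in a singlet carbene. What is each molecule? On the left you have a methoxy carbene: C9 is the carbene carbon and bears no hydrogen, while C6 is a methylene carbon with H6 as one of its two hydrogens. On the right you have `C[O:8]/[CH:9]=[CH:6]/CC(C)C`, an enol ether, in which C9 bears a hydrogen and stands in a carbon-carbon double bond. Which bond is new on the product side? H6-C9 forms. Which bond is gone? H6-C6 breaks. What happens between the two carbons? C6-C9 rises to a double bond. And what does the drawing of the product tell you about its substituents? The methoxy group on C9 and the isobutyl group on C6 stand on opposite sides of that double bond. The two reaction energies told here are taken between the reactant and the product, each at its lowest located minimum, as the product side's energy less the reactant side's; geometries, harmonic frequencies and energies are all computed at B3LYP-D3(BJ)/def2-SVP in the gas phase; the class is one in which one molecule becomes another; 298.15 K, every species an ideal gas at 1 atm. A correction of +2.1 kcal/mol leads from this step's reaction energy of -51.3 kcal/mol in electronic energy to -49.2 kcal/mol in free energy. The entropy term alone comes to +0.7 kcal/mol: as many molecules leave as entered, and what changes is mostly vibration; the remaining +1.4 kcal/mol of the correction comes from zero-point energy and thermal enthalpy. Over 14,077 computed steps of every class in which one molecule becomes another (up to 26 non-hydrogen atoms), the corrections centre on a median of 0.0 kcal/mol, with four in five between -1.7 kcal/mol and +2.8 kcal/mol; for a step whose class is not counted, that gives: the electronic reaction energy as it stands, margin 2.8 kcal/mol. Among 117 counted steps of this class the median correction is +1.7 kcal/mol; +0.3 kcal/mol to +2.8 kcal/mol holds four in five; the step told here stands inside that range. With the class known, add 1.7 kcal/mol to a further step's electronic reaction energy to get the one in free energy, with a margin of 1.4 kcal/mol, that range's farthest reach from its median; both margins are on the correction between the two kinds of energy, neither on the level's own error. Worked on this step, the rule by the count of molecules keeps -51.3 kcal/mol; computed: -49.2 kcal/mol; 2.1 kcal/mol apart, inside the count's margin of 2.8 kcal/mol. By the class's rule the estimate is -51.3 kcal/mol plus 1.7 kcal/mol, or -49.6 kcal/mol: a gap of 0.4 kcal/mol to the computed -49.2 kcal/mol, inside that rule's margin of 1.4 kcal/mol; the nearer estimate is the class's.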